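`C[CH:7]=[N+:6]=[N-:9].COC(=O)[CH:1]=[C:4](C)C`

Five atoms, C7, N6, N9, C4 and C1, make up the ring in which the bonds change in `C[CH:7]=[N+:6]=[N-:9].COC(=O)[CH:1]=[C:4](C)C>>COC(=O)[C@@H:1]1[C@H:7](C)[N:6]=[N:9][C:4]1(C)C`. One molecule is diazoethane, a chain of C7, N6 and N9: C7 carries a methyl group and one hydrogen, N6 is the central nitrogen with a formal positive charge, and the terminal N9 has a formal negative charge. The other molecule is an unsaturated methyl ester with a double bond between C1 and C4. C1 stands next to the ester carbonyl and carries one hydrogen, while C4 carries two methyl groups and no hydrogen. Both ends of the three-atom chain bond to the double-bonded pair of carbons: C7-C1 forms at one end and N9-C4 forms at the other, in the same step. C1-C4 drops to a single bond, and C7-N6 drops to a single bond. The product has a new ring of five atoms and no formal charges. In this ring, N6 and N9 are adjacent and doubly bonded to each other, N9 now bears C4, and N6 now bears C7. C1 and C7 are drawn as stereocentres.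

This reaction's class has a card (a summary in numbers, counted over reactions of one class), which rests on 39 reactions of our own computing; each is, as drawn, a 1,3-dipolar cycloaddition of a diazo compound to an alkene; all of them pair a diazo compound with an (E)-1,2-disubstituted alkene, a (Z)-1,2-disubstituted or trisubstituted alkene, a cyclopropene, or a doubly activated cyclic alkene; each holds 9 to 12 non-hydrogen atoms in all. All energies here are electronic, at ωB97M-V/def2-TZVP//B3LYP-D3(BJ)/def2-SVP in the gas phase, and a barrier is measured from the separated molecules. The card's barriers have a median of 10.6 kcal/mol; eight of ten lie between 6.7 kcal/mol and 15.2 kcal/mol. With each member left out in turn, the median of the others misses its barrier by 2.9 kcal/mol on the mean and comes within two kcal/mol for 38% of them. This reaction's own estimate, made without it, is 10.5 kcal/mol. The calculation on this reaction itself puts the barrier at 12.3 kcal/mol. This barrier lies inside the span in which eight of ten of the card's barriers lie. By 1.8 kcal/mol the estimate is too low: a miss smaller than the card's mean error, 2.9 kcal/mol. At the saddle point, for C7-C1 eight of ten of the card's reactions have 2.13 Å to 2.32 Å, the card estimates 2.21 Å, and the calculation gives 2.31 Å; for N9-C4 eight of ten of the card's reactions have 2.16 Å to 2.43 Å, the card estimates 2.30 Å, and the calculation gives 2.14 Å.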